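`N#C[C@@H]1[O:7][C@@H:9]1[CH3:3]`

On C9 of the three-membered ring in `N#C[C@@H]1[O:7][C@@H:9]1[CH3:3]` sit a methyl group, whose carbon is C3, and a hydrogen, H9. The other ring carbon bears the cyano group and a hydrogen of its own, and O7 bridges the two ring carbons. The molecule is an epoxide with one substituent besides hydrogen on each ring carbon, and both ring carbons are drawn with a defined configuration. The step as drawn is `N#C[C@@H]1[O:7][C@@H:9]1[CH3:3]>>N#C[C@@H]1[O+:7]=[C-:9]1.[CH4:3]`. Steps of two public data sets, computed anew, with the same pattern of forming, breaking and order-changing bonds between the same elements make up its class.

One reactant gives two products, and every bond that changes lies at C9 or at the methyl group on it. C3-C9 breaks, C9-H9 breaks and C3-H9 forms, so H9 and the methyl carbon leave C9 as one molecule, methane. The cyano group, the carbon that bears it and the hydrogen on that carbon stand outside these changes, and the bonds from that carbon to O7 and to C9 are drawn in both the reactant and the ring product. In the ring product, which keeps three ring members, C9-O7 rises to a double bond; C9 has gone from four neighbours to two and bears a formal negative charge, and O7 bears a formal positive charge. At the saddle point, three of the four named atoms, C3, H9 and C9, form a ring, and C9-O7 lies outside it.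

Gas phase, electronic energies, barriers from the minimum at the reactant end of the path; the geometries come from B3LYP-D3(BJ)/def2-SVP. Between M06-2X/def2-TZVP and ωB97M-V/def2-TZVP this step's barrier moves by -0.6 kcal/mol: from 97.7 kcal/mol to 97.1 kcal/mol. Over 223 steps of the class, computed alike, that change has a median of -0.8 kcal/mol; its middle eight tenths run from -2.2 kcal/mol to -0.2 kcal/mol: this step lies inside that span. Add the class's median to a barrier at M06-2X/def2-TZVP: in eight of ten or more of these steps the sum lay within 1.4 kcal/mol of the barrier at ωB97M-V/def2-TZVP; on a next step of the class allow for as much. This step's own sum, 96.9 kcal/mol, misses its barrier at ωB97M-V/def2-TZVP by 0.2 kcal/mol: within the allowance; without the median added the miss is 0.6 kcal/mol; this step is one of the 223 steps counted.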